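Pair to keep straight. The trifluoromethyl member: `CC(C)(C(F)(F)F)[C:1]#[CH:8].C[S:4][OH:9]>>CC(C)(C(F)(F)F)/[CH:1]=[CH:8]/[S@:4](C)=[O:9]`. The propanoyl member: `CCC(=O)C(C)(C)[C:1]#[CH:8].C[S:4][OH:9]>>CCC(=O)C(C)(C)/[CH:1]=[CH:8]/[S@:4](C)=[O:9]`. The two reactions shown share their class: either one, taken from left to right as drawn, is a syn addition of a sulfenic acid to an alkyne over five centres, giving the vinyl sulfoxide.

Same in the trifluoromethyl member and the propanoyl member: the sulfenic acid on the left-hand side, with a methyl group on S4 and H9 on O9. Its partner on that side is a terminal alkyne. C8 is the terminal carbon and carries its own hydrogen, and C1 is joined to a quaternary carbon bearing two methyl groups. The right-hand side is one molecule, the vinyl sulfoxide.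

Bonds to note, the same for both reactions: C1-H9 forms, C8-S4 forms, and O9-H9 breaks. C1-C8 is drawn triple on the left-hand side and double on the right-hand side. The sulfur-oxygen bond is drawn single on the left-hand side and double on the right-hand side.

The one changed group is the third substituent on the quaternary carbon. In the trifluoromethyl member it is the trifluoromethyl group. In the propanoyl member it is the propanoyl group, attached through its carbonyl carbon. That group sits one carbon away from C1: the quaternary carbon lies between them, on the left-hand side and on the right-hand side alike.

The same structures, optimised at B3LYP-D3(BJ)/def2-SVP, are used for both kinds of energy, and the harmonic frequencies come from that level; right-hand side less left-hand side, taken between the separate, relaxed molecules of the two sides: that is either member's reaction energy; what is compared throughout is the reaction energy at B3LYP-D3(BJ)/def2-SVP in the gas phase; lower means more negative or less positive, and a lower member is named only where the two differ by more than 1.0 kcal/mol; in the free energies the temperature is 298.15 K and each molecule is an ideal gas at 1 atm; a product that is one molecule has less free motion than the two reactants had, and only the free energy counts that loss of entropy. For the reaction energy in electronic energy the calculation returns -27.0 kcal/mol for the trifluoromethyl member and -25.5 kcal/mol for the propanoyl member: the trifluoromethyl member is lower in reaction energy by 1.5 kcal/mol. The reaction energies in free energy are -12.0 kcal/mol (the trifluoromethyl member) and -10.6 kcal/mol (the propanoyl member); the two differ by 1.4 kcal/mol, with the trifluoromethyl member the lower. The difference, the propanoyl member's reaction energy less the trifluoromethyl member's, is itself a reaction energy: that of a formal exchange, the propanoyl member's reaction run forwards and the trifluoromethyl member's run backwards. From electronic energy to free energy, +15.0 kcal/mol is the shift of the trifluoromethyl member's reaction energy and +14.9 kcal/mol that of the propanoyl member's; that takes the difference from +1.5 kcal/mol to +1.4 kcal/mol: a change of 0.1 kcal/mol. For 279 counted pairs from 200 reactions of the class, the median shift of a reaction energy is 14.5 kcal/mol in size, the median change of a difference 0.4 kcal/mol; eight in ten differences change by 0.7 kcal/mol or less; ranking is possible in electronic energy for 191 pairs: in free energy the ranking comes out the same in 178, opposite in none, too close to call in 13; the pairs counted for the class include this pair. If a further pair from the class is to be judged, the difference in electronic energy serves as the estimate in free energy, to within 0.7 kcal/mol eight times out of ten; in 178 of the 191 ranked pairs the lower member stays the same; for a single reaction energy the median shift is 14.5 kcal/mol: at least twice a difference's 0.4 kcal/mol; the accuracy of the harmonic treatment is not what these counts test. For this pair the rule is off by 0.1 kcal/mol, a miss within the 0.7 kcal/mol that covers eight pairs in ten; the trifluoromethyl member stays the lower member, in electronic energy and in free energy.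

How often such an estimate holds was counted on some computed cases of the class; for further cases it may hold less often.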